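A: The forecaster could see these structures and no number of the calculation: `Fc1cccc(COc2ccc(Nc3nc[n:4]c4sc(-c5ccccc5)cc34)cc2Cl)c1.CNC(=O)[CH2:3][Cl:2]>>CNC(=O)[CH2:3][n+:4]1cnc(Nc2ccc(OCc3cccc(F)c3)c(Cl)c2)c2cc(-c3ccccc3)sc21.[Cl-:2]`. It was also told that N4-C3 forms and C3-Cl2 breaks.

B: What kind of step is this?

A: The step drawn here, read from left to right, is a displacement of halide from an alkyl halide by the ring nitrogen of a pyridine-type heteroarene.

B: What do the two sides look like?

A: On the left both partners are neutral. On the right N4 bears a positive charge, and chloride is the other product.

B: What did the forecaster make of that?

A: The forecaster reasoned that an ion pair would arise from two neutral molecules. It expected only the molecules themselves to stabilise the growing separation of charge.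

B: What would ease the step?

A: The forecaster argued that the amide carbonyl next to C3 would activate that carbon. It thought the large ring system would spread the positive charge. It expected the anilino nitrogen to make N4 a better donor. It pictured the amide hydrogen leaning toward the departing chloride.

B: And what would work against it?

A: The forecaster judged N4 to be of modest basicity. It expected the neighbouring sulfur to withdraw some density. It also reasoned that contacts binding the two partners would be partly lost at the saddle point. That loss should raise the barrier.

B: Where did it come down on the two bonds?

A: The forecaster concluded that these effects would balance to a barrier beneath that of the simplest cases. It expected the carbon-chlorine bond to be stretched well beyond its normal length. It expected the forming nitrogen-carbon bond to be clearly longer than the final bond.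

B: What stands behind the calculated numbers?

A: Trained on ωB97M-V/def2-TZVPD data, the neural network potential OrbMol v2 supplied geometries and energies; only one starting conformer was followed. The level is OrbMol v2 in the gas phase, the energies are given in electronic energy and a barrier is counted from the complex of the two partners, unless something else is named.

B: How high is the climb?

A: The calculation gives a barrier of 34.7 kcal/mol. The blind forecast of 27.0 kcal/mol for the barrier proved 7.7 kcal/mol too low.

B: What about the two bonds at the saddle point?

A: By bond order is meant the Wiberg bond order from GFN2-xTB, by charge the GFN2-xTB charge, on the potential's geometries. The optimised saddle point has a bond order of 0.39 for N4-C3 at the transition state and a bond order of 0.47 for C3-Cl2.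

B: Now the distances. Take N4-C3.

A: The computed structures show an N4-C3 distance of 1.47 Å at the product end of the path and an N4-C3 distance of 1.95 Å at the transition state. The forecast of 1.98 Å for N4-C3 proved 0.03 Å too long, which counts as a hit.

B: And C3-Cl2?

A: Here the computed structures show a C3-Cl2 distance of 1.79 Å at the reactant end of the path and a C3-Cl2 distance of 2.36 Å at the transition state. The forecast of 2.35 Å for C3-Cl2 proved 0.01 Å too short, which counts as a hit.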